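`C1CC1[N+:8](=[CH2:4])[O-:1].O=[N+]([O-])[C:2]1=[CH:9]CCC1`

Let us put the one change on the board: the group on C2. The nitro member has the alkene `O=[N+]([O-])[C:2]1=[CH:9]CCC1`, the trifluoromethyl member has the alkene `FC(F)(F)[C:2]1=[CH:9]CCC1`, and both members meet the same partner, `C1CC1[N+:8](=[CH2:4])[O-:1]`. Everything else in the two structures is identical.

We draw the whole step for the nitro member, `C1CC1[N+:8](=[CH2:4])[O-:1].O=[N+]([O-])[C:2]1=[CH:9]CCC1>>O=[N+]([O-])[C@@:2]12CCC[C@@H:9]1[O:1][N:8](C1CC1)[CH2:4]2`, and read it slowly. C4 is the methylene end of the partner, bonded to N8, and N8 also carries O1 and a cyclopropyl ring. Two bonds form: C4-C2 and O1-C9. C4-N8 drops to a single bond, and C2-C9 drops to a single bond. A new ring of five atoms closes through O1, N8, C4, C2 and C9.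

Now we place the change. The group stands on C2, an atom that gains a bond in this step. C9 is its neighbour and gains the other new bond.

That leaves us with open questions. How high is the barrier in each member? What happens at the new bond on C2, and what happens at the new bond on its neighbour? Where does the charge sit on the reacting atoms?

We begin with the convention: energies are given in electronic energy at ωB97M-V/def2-TZVP//B3LYP-D3(BJ)/def2-SVP in the gas phase and a barrier is counted from the separated molecules, unless something else is named. On the barrier itself, going from the trifluoromethyl member to the nitro member lowers the barrier in electronic energy above the separated molecules at ωB97M-V/def2-TZVP//B3LYP-D3(BJ)/def2-SVP in the gas phase by 4.6 kcal/mol, from 12.8 kcal/mol to 8.2 kcal/mol.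

We turn to the two transition states, and here the bond orders are of Wiberg's kind, in the IAO basis and the charges are IAO charges, at B3LYP-D3(BJ)/def2-SVP. Our attention goes to C4-C2, the new bond at the atom that carries the group. C4-C2 at the transition state of the trifluoromethyl member, 2.15 Å, is shorter than that bond at the transition state of the nitro member, 2.21 Å. Then we look across the forming ring to O1-C9, at the neighbouring atom. O1-C9 at the transition state of the nitro member, 1.91 Å, is shorter than that bond at the transition state of the trifluoromethyl member, 2.06 Å.

How evenly do the two bonds come along in the trifluoromethyl member? C4-C2 and O1-C9 are about equally far along at the transition state of the trifluoromethyl member. And where do the saddle points stand on the path? In the calculation, the transition state is central in both members.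

Next we write the charges beside the atoms. At the atom bearing the group, the charge on C2 at the transition state of the nitro member, -0.03 e, is more positive than that at the transition state of the trifluoromethyl member, -0.11 e. At its neighbour, the charge on C9 at the transition state of the trifluoromethyl member, -0.05 e, is more negative than that at the transition state of the nitro member, -0.01 e. We move over to the atoms of the other molecule, where the charge on O1 at the transition state of the trifluoromethyl member, -0.43 e, is more negative than that at the transition state of the nitro member, -0.40 e, and the charge on C4 at the transition state of the trifluoromethyl member, -0.18 e, and that at the transition state of the nitro member, -0.17 e, are about the same.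

Where does the step end for the two members? For the finished rings, the reaction energy in electronic energy between the separate, relaxed molecules of the two sides at ωB97M-V/def2-TZVP//B3LYP-D3(BJ)/def2-SVP in the gas phase for the trifluoromethyl member, -39.6 kcal/mol, and that for the nitro member, -39.9 kcal/mol, are about the same.

Does the C4-C2 distance at the transition state go along with the barrier here?

In this pair the lower barrier in electronic energy above the separated molecules at ωB97M-V/def2-TZVP//B3LYP-D3(BJ)/def2-SVP in the gas phase goes with the longer C4-C2 distance at the transition state.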